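In `N1[O:7][CH:1]1[CH2:3][OH:4]>>N1[O:7][CH2:3][CH:1]1[OH:4]`, the bonds to be made are C1-O4 and C3-O7, and the bonds to be broken are C1-O7 and C3-O4. Two carbon-oxygen bonds form and two carbon-oxygen bonds break: this pattern the step shares with the other members of its class, steps that start from one molecule, all from two public data sets, all recomputed alike. The class takes in which changing bonds share an atom and leaves out all else in a structure; in size the members go up to 9 non-hydrogen atoms. The reactant is a three-membered ring of nitrogen, O7 and C1, in which the nitrogen carries one hydrogen and O7 has no substituent beyond its two ring bonds. C1 is the ring carbon, and it bears one hydrogen and a side chain. That side chain is the methylene carbon C3, which bears two hydrogens and ends in the hydroxyl oxygen O4. O4 stands one atom away from C1, through C3, and O7 stands one atom away from C3, through C1. At the saddle point the reacting atoms C1, C3, O4 and O7 form a ring of four atoms. The product is a four-membered ring of nitrogen, O7, C3 and C1. In it, C3 is a ring methylene bonded to O7, and C1 bears the hydroxyl oxygen O4 and one hydrogen. Geometries from B3LYP-D3(BJ)/def2-SVP; on them electronic energies in the gas phase, barriers from the minimum at the reactant end of the path. From M06-2X/def2-TZVP to ωB97M-V/def2-TZVP this step's barrier goes from 91.6 kcal/mol to 84.8 kcal/mol: by -6.8 kcal/mol. The class's own record, 127 steps computed alike: a median move of -5.4 kcal/mol, eight of ten from -6.3 kcal/mol to -3.8 kcal/mol: this step lies under the lower end of that span. In eight of ten or more of these steps the class's median, added to the barrier at M06-2X/def2-TZVP, gave the barrier at ωB97M-V/def2-TZVP to within 1.6 kcal/mol: on a next step of the class computed alike allow for that much. Taken as it is, this step's barrier at M06-2X/def2-TZVP misses the one at ωB97M-V/def2-TZVP by 6.8 kcal/mol; the class's median added gives a sum of 86.2 kcal/mol, 1.4 kcal/mol away: within the allowance; that allowance is the span's longer side from the median: a step can lie beyond the end nearer the median and within the allowance. This step is itself among the 127 steps counted.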